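`c1ccc([C@H:5]([F:3])[CH2:4][SiH3:9])nc1>>[F:3][SiH3:9].c1ccc([CH:5]=[CH2:4])nc1` is the 2-pyridyl member, `C1CC([C@@H:5]([F:3])[CH2:4][SiH3:9])C1>>[F:3][SiH3:9].C1CC([CH:5]=[CH2:4])C1` the cyclobutyl member.

The two reactions drawn here belong to one class: read from left to right, each is a four-centre beta-elimination of a 2-substituted ethylsilane.

What stays the same in both: a two-carbon chain with silicon on one carbon and fluorine on the other. C4 is a methylene carbon carrying the silyl group through Si9. C5 is its neighbour, a stereocentre carrying F3, one hydrogen and the varied group. In both reactions Si9-F3 forms, while Si9-C4 and C5-F3 break. C4-C5 rises to a double bond. The three hydrogens on silicon stay there, and the hydrogen on C5 stays too.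

The one change is the group on C5, and C5 is itself a reacting atom, one that loses its bond to F3. In the 2-pyridyl member that group is a six-membered ring of five carbons and one nitrogen, joined to C5 through the ring carbon next to the nitrogen. In the cyclobutyl member it is a saturated four-membered ring of carbons, joined to C5 through one ring carbon. No ring bond forms or breaks in either. Each reaction gives fluorosilane and an alkene with C4 as its methylene end; C5 carries the 2-pyridyl group in the 2-pyridyl member and the cyclobutyl group in the cyclobutyl member.

No structure is optimised anew for the other kind of energy: geometries and harmonic frequencies are those of B3LYP-D3(BJ)/def2-SVP; a gap is called only where it is larger than 1.0 kcal/mol; either member's barrier starts from the reactant at its lowest located minimum; all barriers here come from one level, B3LYP-D3(BJ)/def2-SVP, in the gas phase; the zero-point-corrected energy is the electronic energy plus the zero-point energy of the harmonic vibrations.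

In electronic energy one finds a barrier of 34.8 kcal/mol for the 2-pyridyl member and of 33.5 kcal/mol for the cyclobutyl member; the gap is 1.3 kcal/mol, and the lower barrier is the cyclobutyl member's.

The 2-pyridyl member comes to a barrier of 33.0 kcal/mol in the zero-point-corrected energy, the cyclobutyl member to one of 31.9 kcal/mol; between the two lies a gap of 1.1 kcal/mol, the cyclobutyl member being the lower.

Going from electronic energy to the zero-point-corrected energy, the barrier of the 2-pyridyl member moves by -1.8 kcal/mol, that of the cyclobutyl member by -1.6 kcal/mol; with its sign, as the cyclobutyl member's barrier less the 2-pyridyl member's, the gap reads -1.3 kcal/mol and then -1.1 kcal/mol: a move of 0.2 kcal/mol.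

With 187 pairs of 146 reactions of this class counted, barriers move by 1.4 kcal/mol in the median, gaps by 0.2 kcal/mol, each taken without its sign; in eight of ten pairs the gap moves by 0.3 kcal/mol at most; counted over the 154 pairs whose gap is called in electronic energy: the same order in the zero-point-corrected energy in 148, the other order in none, too close to call in 6; this pair is among those counted.

Where a further pair of the class comes in, the gap in the zero-point-corrected energy is estimated as the gap in electronic energy, plus or minus 0.3 kcal/mol in eight cases of ten; the barriers themselves move at least twice as far: 1.4 kcal/mol in the median against 0.2 kcal/mol; these numbers are on the change of the kind of energy alone, not on how true the harmonic treatment is.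

With 0.2 kcal/mol, the move of this pair's gap lies within the allowance of 0.3 kcal/mol; the order of the two holds, with the cyclobutyl member the lower in electronic energy as in the zero-point-corrected energy.

How often such an estimate holds was counted on some computed cases of the class; for further cases it may hold less often.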